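A: Let us begin with what the forecaster had. It saw the reactant `C=[C:7]([O:1]C)[C:8](C)(O)[NH2:3]` and the product `C=[C:7]([NH2:3])[C:8](C)(O)[O:1]C`, the list of bonds that change, and the method and medium. It saw no number from the calculation.

B: And the drawn structures say what?

A: In the reactant O1 of the methoxy group sits on C7, the alkene carbon, and N3 of the amino group sits on the neighbouring C8, which also carries a methyl and a hydroxyl group. In the product the two groups have changed places. C7-N3 forms and C8-O1 forms; C7-O1 breaks and C8-N3 breaks. The four reacting atoms make a ring of four.

B: What did the forecaster make of the geometry?

A: The forecaster pictured both heteroatoms bridging the two carbons at once. It reasoned that the two sides should be close in energy, and that a symmetric exchange of two groups should then give a central transition state. It expected the breaking bond from C8 to nitrogen to be stretched beyond a single bond, and it expected the forming bond from C8 to oxygen to stand at the same distance.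

B: And the height?

A: The forecaster argued that two strong bonds would have to be partly broken at once in a cramped bridging arrangement. It thought that the lone pairs on oxygen and nitrogen could soften the cost somewhat. The barrier it expected was a high one all the same.

B: Then the saddle point itself. Where do the four distances stand?

A: The calculation gives lengths of 2.38 Å for C7-N3 and 2.34 Å for C8-O1 and 1.31 Å for C7-O1 and 1.45 Å for C8-N3 at the transition state.

B: Distances are one thing. What of the bonding?

A: A word on terms: by bond order is meant the Wiberg bond order in the IAO basis, by charge the IAO charge, at B3LYP-D3(BJ)/def2-SVP on the data set's geometries. For the two bonds that break, the bond order of C8-N3 at the transition state, 1.02, is smaller than that of C7-O1, 1.35. For the two that form, the bond order of C7-N3 at the transition state, 0.01, and that of C8-O1, 0.01, are about the same.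

B: How far has each come, as a share of its change?

A: On the bonds at C8: C8-N3 stands at -1% of its change in bond order at the transition state, and C8-O1 stands at -2% of its change in bond order. On those at C7: C7-N3 stands at 0% of its change in bond order, and C7-O1 stands at -36% of its change in bond order. Over all four, the four forming and breaking bonds have made -9% of their change in bond order on average.

B: And the charges on the ring atoms?

A: The calculation puts 0.42 e on C7 and -0.22 e on O1, with 0.31 e on C8 and -0.57 e on N3.

B: Before the energies, whose numbers are these?

A: The saddle point and the energies, at B3LYP-D3/TZVP, come from the RGD1 data set, which assigned the saddle point to this reaction with a trained classifier and reports no path followed from it at a DFT level; ours, on the data set's geometries, are the bond orders and charges, at B3LYP-D3(BJ)/def2-SVP. As for the convention, what follows is electronic energy at B3LYP-D3/TZVP in the gas phase wherever nothing else is named, with each barrier counted from the reactant as the data set optimised it on its own.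

B: How high, then?

A: The calculation gives a barrier of 62.7 kcal/mol in electronic energy at B3LYP-D3/TZVP in the gas phase (above the reactant as the data set optimised it on its own). Between the two sides it gives a reaction energy of -7.5 kcal/mol in electronic energy at B3LYP-D3/TZVP in the gas phase (between the molecules of the two sides, each as the data set optimised it on its own). At this level the calculation puts the two sides further apart in energy than forecast, with the product lower. For the way back it gives a reverse barrier of 70.1 kcal/mol in electronic energy at B3LYP-D3/TZVP in the gas phase (above the product as the data set optimised it on its own).

B: Now item by item. The barrier?

A: On the barrier: the blind forecast of 50.0 kcal/mol for the barrier in electronic energy at B3LYP-D3/TZVP in the gas phase (above the reactant as the data set optimised it on its own) came out 12.7 kcal/mol too low.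

B: The position of the saddle point?

A: On that, the blind forecast that the transition state would be central does not hold: the saddle point is early.

B: The two distances at C8?

A: On the bond to oxygen: the blind forecast of 2.05 Å for C8-O1 at the transition state came out 0.29 Å too short. On the bond to nitrogen: the forecast of 2.05 Å for C8-N3 came out 0.60 Å too long.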